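A: Read the reactant as drawn, `C[C:6](/[CH:8]=[CH:1]/O)=[CH:9]\N`. C1 carries the hydroxy group, C9 carries the amino group, and C6 carries the methyl group. C8 has only a hydrogen and sits between C1 and C6.

B: A chain of four carbons, then, with C1 and C9 as its two termini. What has to change?

A: C1-C9 forms, and that closes a ring of four atoms. C6-C9 drops to a single bond, and C1-C8 drops to a single bond. C6-C8 rises to a double bond. The full equation for channel 1 is `C[C:6](/[CH:8]=[CH:1]/O)=[CH:9]\N>>C[C:6]1=[CH:8][C@@H:1](O)[C@@H:9]1N`.

B: And the second channel?

A: The same four bonds are involved. The two channels make and break the same bonds, and the drawings do not tell whether their products differ: that of channel 1 is written `CC1=C[C@@H](O)[C@@H]1N`, with both new stereocentres specified, and that of channel 2 is written `CC1=CC(O)C1N`, with none specified, so it could stand for either diastereomer. The reactant is achiral, so the reaction gives both enantiomers, and the hand drawn cannot explain any gap between the channels' numbers.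

B: How would someone holding only these drawings separate the two?

A: The forecaster reasoned that two donor-bearing termini would make the closure a pericyclic event and not a polar one. The forecaster assumed that channel 1 would be the closure with both termini turning in the same sense, which it thought to be the allowed motion. The forecaster pictured channel 2 as the closure with the termini turning in opposite senses, which it thought would lack good terminal overlap and would push the two groups against each other. The forecaster expected that channel 1 would have the lower barrier by a clear margin.

B: Geometry before energy. What do the two saddle points show for the new bond?

A: The calculation gives C1-C9 measuring 2.08 Å at the transition state of channel 1. For the other saddle point it gives C1-C9 measuring 2.11 Å at the transition state of channel 2.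

B: How are bond orders and charges defined here?

A: As a convention: bond orders are Wiberg bond orders in the IAO basis and charges are IAO charges, at B3LYP-D3(BJ)/def2-SVP on the data set's geometries. On the position of the saddle points: the transition state is central in both channels. On the two termini: the two channels are about the same in the charge on C9 and the charge on C1, all at the transition state.

B: Now the energies. Under which convention?

A: For all that comes next, the level is B3LYP-D3/TZVP in the gas phase and the energies are given in electronic energy, unless something else is named; a barrier is counted from the reactant as the data set optimised it on its own. The energies are the RGD1 data set's own, at B3LYP-D3/TZVP; the set assigned each saddle point to its reaction with a trained classifier and reports no path followed from any of them at a DFT level; bond orders and charges are ours, at B3LYP-D3(BJ)/def2-SVP on the data set's geometries.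

B: What does ring closure cost overall?

A: According to the calculation, the reaction energy in electronic energy at B3LYP-D3/TZVP in the gas phase (between the molecules of the two sides, each as the data set optimised it on its own) on channel 1, 16.6 kcal/mol, and that on channel 2, 16.6 kcal/mol, are about the same.

B: And the two barriers side by side?

A: According to the calculation, the barrier in electronic energy at B3LYP-D3/TZVP in the gas phase (above the reactant as the data set optimised it on its own) of channel 2 and that of channel 1 lie 0.1 kcal/mol apart, which counts as about the same. On the ranking: channel 2 and channel 1 lie too close to name a winner.

B: And the comparison of barriers made from the drawings alone?

A: On that comparison: the blind forecast that channel 1 would have the lower barrier does not hold: the barrier in electronic energy at B3LYP-D3/TZVP in the gas phase (above the reactant as the data set optimised it on its own) on channel 1, 34.1 kcal/mol, and that on channel 2, 34.0 kcal/mol, are about the same.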